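What sits on the reacting atoms? In propene, `C=[CH:1]C`, C1 is the inner carbon of the double bond; it carries a methyl group, the methylene end and H1. In the other reactant, `[H]/N=C(\N)[C:9](C)=[O:5]`, C9 is a carbonyl carbon that is double-bonded to O5 and carries a methyl group and an amidine carbon with its imino and amino nitrogens.

Which bonds have to change to give `[H]/N=C(\N)[C:9](C)([OH:5])[C:1](=C)C`? C9-C1 forms and O5-H1 forms, while C1-H1 breaks. C9-O5 drops to a single bond. The reacting atoms C1, H1, O5 and C9 form a ring of four atoms at the transition state.

What would one expect for the barrier? The forecaster reasoned that a sigma bond adding over a pi bond in so tight a ring has no helpful orbital arrangement. It reasoned that the vinylic bond to hydrogen is strong and should be hard to break. The amidine group was thought to make C9 somewhat keener to accept a new bond, and the forecaster assumed that this would take only a small amount off a very large barrier.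

Where should H1 sit? The forecaster judged the overall energy change to be mild and expected the hydrogen to be caught between its two partners. It expected the stretch from carbon to cost a greater share of the old bond than the remaining gap to oxygen would have built of the new one.

The RGD1 data set gives the saddle point and the energies: electronic energies at B3LYP-D3/TZVP in the gas phase, each side as the set optimised it, each molecule on its own. Ours, on the set's geometries, are the bond orders (Wiberg, IAO basis) and the IAO charges, at B3LYP-D3(BJ)/def2-SVP. The set assigned the saddle point to this reaction with a trained classifier, and it reports no path followed from it at a DFT level.

How long are the changing bonds? The optimised saddle point shows lengths of 1.94 Å for C9-C1 and 1.39 Å for O5-H1 and 1.31 Å for C1-H1 at the transition state. For the new bond to oxygen, the forecast of 1.25 Å for O5-H1 was 0.14 Å too short, which counts as a hit. The forecast of 1.48 Å for C1-H1 was 0.17 Å too long.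

How far has each bond come? In bond order, C9-C1 has made 49% of its change in bond order. Concerning the two bonds to H1, the forecast that C1-H1 would be further along than O5-H1 at the transition state holds: at the transition state, O5-H1 is less advanced than C1-H1; by the shares of their change, 61% for C1-H1 and 27% for O5-H1. The carbonyl bond has a bond order of 1.14 for C9-O5. As for the position of the saddle point, on average the three forming and breaking bonds stand at 46% of their change in bond order, and the transition state is central.

How high is the climb? The calculation finds a barrier above the separate reactants that comes to 73.5 kcal/mol. On this height, the blind forecast of 76.0 kcal/mol for the barrier was 2.5 kcal/mol too high.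

How do the two sides compare? Between them stands a reaction energy that comes to -4.5 kcal/mol. The way back has a 78.0 kcal/mol reverse barrier above the product.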